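`CC(=O)/[CH:8]=[N+:7](/C)[O-:1].C/[CH:3]=[CH:9]/CC#N`

Let us begin with the ring on the board: five reacting atoms, O1, N7, C8, C3 and C9. Written out in full, the reaction is `CC(=O)/[CH:8]=[N+:7](/C)[O-:1].C/[CH:3]=[CH:9]/CC#N>>CC(=O)[C@H:8]1[N:7](C)[O:1][C@@H:9](CC#N)[C@@H:3]1C`.

As drawn, from left to right, this step is a 1,3-dipolar cycloaddition of a nitrone to an alkene.

Let us read the left-hand molecule atom by atom. O1 is bonded to N7 and carries the negative formal charge. N7 carries the positive formal charge and a methyl group. C8 is joined to N7 by a double bond and bears the carbonyl group with its methyl. In the second molecule, C3 and C9 share a double bond. C3 bears a methyl group, and C9 bears the cyanomethyl arm, a methylene with the cyano group on it.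

Two bonds form, C8-C3 and O1-C9, and they link the two molecules at both ends. C8-N7 drops to a single bond, and C3-C9 drops to a single bond. In the drawn product the ring runs O1, N7, C8, C3, C9 and back to O1. N7 keeps its methyl group, C8 its carbonyl group, C3 its methyl group and C9 its cyanomethyl arm, and the formal charges on N7 and O1 are gone. The transition state we follow is endo, with the methyl group on the alkene as the reference group, and s-trans at the carbonyl group on C8.

We need our terms on the board next. Here the level is B3LYP-D3(BJ)/def2-SVP in the gas phase, energies are told in electronic energy and a barrier is measured from the complex of the two partners, save where something else is named. Bond orders are Wiberg bond orders in the IAO basis.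

Now we walk the path from the reactant end, with our eyes on the pair C8 and C3 and the pair O1 and C9. 24% of the way along the stretch of the path in which the bonds change, the electronic energy at B3LYP-D3(BJ)/def2-SVP in the gas phase lies 12.3 kcal/mol above the complex of the two partners; C8-C3 measures 2.48 Å (bond order 0.13), O1-C9 measures 2.35 Å (0.13).

Our next stop is the top of the climb, with the same four atoms, C8, C3, O1 and C9, in view. Where does the transition state lie? 49% of the stretch of the path in which the bonds change lies before the transition state.

How high does it stand? The calculation finds a barrier of 17.1 kcal/mol at B3LYP-D3(BJ)/def2-SVP in the gas phase, in electronic energy, above the complex of the two partners. Right beside it we write a barrier of 19.6 kcal/mol at ωB97M-V/def2-TZVP//B3LYP-D3(BJ)/def2-SVP in the gas phase, in electronic energy, above the complex of the two partners.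

How far have the two forming bonds come at that point? Early or late is judged here by the bond orders: on average the two forming bonds have come 39% of their way at the transition state (early under 40%, late over 60%), which makes it early; the place on the way, in per cent of the stretch, is a second measure. Along the path the bonds change in one stage.

Beyond the transition state we look again at C8-C3 and O1-C9. 97% of the way along the stretch of the path in which the bonds change, the electronic energy at B3LYP-D3(BJ)/def2-SVP in the gas phase lies 11.1 kcal/mol below the complex of the two partners; C8-C3 measures 1.61 Å (bond order 0.92), O1-C9 measures 1.58 Å (0.86). At 97% of that stretch the path is not yet at its end: the energy there lies 10.5 kcal/mol above the minimum at the product end of the path. The step as drawn carries a -21.6 kcal/mol reaction energy at B3LYP-D3(BJ)/def2-SVP in the gas phase, in electronic energy, between the minima at the two ends of the path.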